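As drawn in `N#CC[N:9]=[N+:8]=[N-:4].CN(C)C(=O)[CH:5]=[CH2:1]>>CN(C)C(=O)[C@@H:5]1[N:4]=[N:8][N:9](CC#N)[CH2:1]1`, a cyanomethyl group, a methylene carbon carrying a cyano group, sits on N9 of the azide `N#CCN=[N+]=[N-]`, and a dimethylamide group sits on C5 of the alkene `[CH2:1]=[CH:5]C(=O)N(C)C`, whose other end, C1, is a methylene end.

The step drawn here, read from left to right, is a 1,3-dipolar cycloaddition of an azide to an alkene.

The left side holds two separate molecules. In the azide, the three nitrogen atoms form an open chain running N9, N8, N4, with a formal positive charge drawn on N8 and a formal negative charge on N4. In the alkene, C1 and C5 are joined by a double bond. The right side holds one molecule, `CN(C)C(=O)[C@H:5]1[CH2:1][N:9](CC#N)[N:8]=[N:4]1`, and its atoms carry no formal charges. Two bonds form: N9-C1 joins the nitrogen bearing the cyanomethyl group to the methylene end, and N4-C5 joins the far end of the nitrogen chain to the carbon bearing the amide. No bond is lost outright in the drawing: N9-N8 drops to a single bond, and C1-C5 drops to a single bond. The new ring has five atoms, three of them nitrogen and two carbon, and its one double bond is N8-N4. C5 is a stereocentre in the product, drawn with one defined configuration.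

Each reaction energy is the difference between the separate, relaxed molecules of the two sides: what the product side has, less what the reactant side has; the class is one in which two molecules become one; energies, geometries and harmonic frequencies alike come from B3LYP-D3(BJ)/def2-SVP, gas phase.

This step's reaction energy: -33.3 kcal/mol in electronic energy, -28.9 kcal/mol with zero-point energy; the correction is +4.4 kcal/mol.

The correction is a change in zero-point energy, the energy that every vibration keeps even at absolute zero: where two molecules join, part of their translation and rotation turns into new vibrations, which add to the product side's zero-point energy.

Leaving the class aside and counting all 22,029 computed steps in which two molecules become one, none larger than 28 non-hydrogen atoms, the middle one of the corrections is +4.5 kcal/mol; four in five stay between +3.4 kcal/mol and +5.6 kcal/mol; a step of an unknown class can go by this: add 4.5 kcal/mol to its electronic reaction energy, give or take 1.1 kcal/mol. That count is mostly of cycloadditions, though, and a whole class of any kind can lie outside its margin.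

In this one class 636 steps are counted: median correction +4.0 kcal/mol, four fifths of them between +3.6 kcal/mol and +4.5 kcal/mol; this step's own correction lies inside that range.

The finer rule puts the reaction energy with zero-point energy of a further step of the class at its electronic reaction energy plus 4.0 kcal/mol, margin 0.5 kcal/mol (how far that range reaches from its median); such a margin covers the correction alone and says nothing of how accurate either reaction energy is.

For this step the count of molecules alone leads to -28.8 kcal/mol, the calculation to -28.9 kcal/mol: a gap of 0.1 kcal/mol, inside the count's margin of 1.1 kcal/mol.

The class's rule yields -33.3 kcal/mol plus 4.0 kcal/mol, that is -29.3 kcal/mol, and leaves 0.4 kcal/mol to the computed -28.9 kcal/mol: inside the class's margin of 0.5 kcal/mol; of the two the rule by the count of molecules lands nearer.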